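Start with what sits on the reacting atoms. In the ketene `C[CH:9]=[C:3]=O`, C9 carries a methyl group and one hydrogen, and C3 carries only the carbonyl oxygen. In the aldehyde `Clc1ccccc1[CH:4]=[O:8]`, C4 carries one hydrogen and a benzene ring, and O8 is the carbonyl oxygen. That ring has a chlorine on the carbon next to the one joined to C4. The new carbon-carbon bond will therefore join a carbon bearing methyl to a carbon bearing chlorophenyl.

The whole change is `C[CH:9]=[C:3]=O.Clc1ccccc1[CH:4]=[O:8]>>C[C@@H:9]1[C:3](=O)[O:8][C@H:4]1c1ccccc1Cl`. C9-C4 forms and C3-O8 forms. C9-C3 drops to a single bond and C4-O8 drops to a single bond. The product is a lactone with a four-membered ring, and the methyl group and the chlorophenyl group end up on neighbouring ring carbons.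

Here the fork appears. Both paths make the same bonds from the same two molecules, and they differ in their products. The trans lactone path ends in `C[C@@H:9]1[C:3](=O)[O:8][C@H:4]1c1ccccc1Cl` and the cis lactone path ends in `C[C@@H:9]1[C:3](=O)[O:8][C@@H:4]1c1ccccc1Cl`. The two drawn products differ in the configuration at C4 and in nothing else.

What would one look for in the structures alone? The forecaster expected that the cis lactone path would have the lower barrier. The forecaster pictured the aldehyde approaching across the ketene. The aryl group should then sit over the ketene on the way to the cis lactone and should enjoy an attractive contact. The forecaster reasoned that rotation during ring closure would carry the aryl group away from the new ring oxygen. That rotation was thought to help the cis lactone as well. The forecaster judged that the methyl group on C9 would be small enough to keep repulsion in the cis transition state in check. The chlorine was expected to act on both paths alike.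

Now the barriers. Barriers are counted from the separated molecules; unless something else is named they are given in electronic energy, in the gas phase, at ωB97M-V/def2-TZVP//B3LYP-D3(BJ)/def2-SVP. The blind forecast that the cis lactone path would have the lower barrier does not hold: the barrier in electronic energy above the separated molecules at ωB97M-V/def2-TZVP//B3LYP-D3(BJ)/def2-SVP in the gas phase on the trans lactone path, 21.6 kcal/mol, and that on the cis lactone path, 22.1 kcal/mol, are about the same.

Set side by side, the barrier in electronic energy above the separated molecules at ωB97M-V/def2-TZVP//B3LYP-D3(BJ)/def2-SVP in the gas phase of the cis lactone path and that of the trans lactone path lie 0.5 kcal/mol apart, which counts as about the same. The trans lactone path and the cis lactone path lie too close to name a winner.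

The next question is what goes on at each transition state, where C9 meets C4 and C3 meets O8 in the same step. Two terms come in here: by bond order is meant the Wiberg bond order in the IAO basis, by charge the IAO charge, at B3LYP-D3(BJ)/def2-SVP. Start with the common ground between the two structures: the two paths are about the same in the mean share of their change in bond order that the two forming bonds have made and the charge on C3, all at the transition state. The rest of this account goes to what differs.

How evenly do the two forming bonds move on each path? The synchronicity at the transition state of the trans lactone path, 0.60, is smaller than that at the transition state of the cis lactone path, 0.72. On the trans lactone path the calculation also sorts the pair of new bonds: C3-O8 is further along than C9-C4 at the transition state of the trans lactone path.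

Then come the charges on the atoms that started out as the aldehyde group. At the carbon, the charge on C4 at the transition state of the cis lactone path, 0.21 e, is more positive than that at the transition state of the trans lactone path, 0.18 e. At the oxygen, the charge on O8 at the transition state of the cis lactone path, -0.41 e, is more negative than that at the transition state of the trans lactone path, -0.32 e. On the ketene side of the forming carbon-carbon bond the calculation has C9 with a charge of -0.28 e at the transition state of the trans lactone path and C9 with a charge of -0.26 e at the transition state of the cis lactone path.

From the transition states both paths run on to their lactones, which carry the same groups on the same ring atoms. The reaction energy in electronic energy between the separate, relaxed molecules of the two sides at ωB97M-V/def2-TZVP//B3LYP-D3(BJ)/def2-SVP in the gas phase on the trans lactone path, -34.6 kcal/mol, and that on the cis lactone path, -34.9 kcal/mol, are about the same.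

A final comparison of the two transition states: the barrier in electronic energy above the separated molecules at B3LYP-D3(BJ)/def2-SVP in the gas phase on the cis lactone path, 17.1 kcal/mol, is higher than that on the trans lactone path, 14.8 kcal/mol.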